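Question: for the ring closure `C/[N:5]=[C:8](N)/[C:3](N)=[CH:7]\C>>C[N:5]1[C:8](N)=[C:3](N)[CH:7]1C`, how high is the barrier, and how much does that number move when the level of theory changes?

The bonds change within a ring of four atoms at the saddle point: N5, C8, C3 and C7. In the reactant `C/[N:5]=[C:8](N)/[C:3](N)=[CH:7]\C` these four atoms make an open chain. N5 carries a methyl group and is doubly bonded to C8. C8 bears an amino group and is singly bonded to C3. C3 bears the second amino group and is doubly bonded to C7, which holds a hydrogen and a methyl group. The two ends of the chain, N5 and C7, have no bond to each other. In the product `C[N:5]1[C:8](N)=[C:3](N)[CH:7]1C` they do: C7-N5 forms. Within the same step C8-N5 drops to a single bond, C3-C7 drops to a single bond, and C8-C3 rises to a double bond. One new bond is made and none is broken outright; the two double bonds of the chain give way to one double bond between the two carbons that carry the amino groups.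

The saddle point and the minima on both sides were optimised at one level, and every other level enters as a single point on those structures. As to convention, what follows is electronic energy at B3LYP-D3(BJ)/def2-SVP in the gas phase wherever nothing else is named, with each barrier counted from the minimum at the reactant end of the path.

How high is the climb at the geometry's own level? The calculation gives a barrier of 51.8 kcal/mol in electronic energy above the minimum at the reactant end of the path at B3LYP-D3(BJ)/def2-SVP in the gas phase. Where does the product end lie? The calculation gives a reaction energy of 25.9 kcal/mol in electronic energy between the minima at the two ends of the path at B3LYP-D3(BJ)/def2-SVP in the gas phase.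

What does the next functional make of the same saddle point? The calculation gives a barrier of 54.0 kcal/mol in electronic energy above the minimum at the reactant end of the path at M06-2X/def2-TZVP//B3LYP-D3(BJ)/def2-SVP in the gas phase. Set against the starting level, going from B3LYP-D3(BJ)/def2-SVP to M06-2X/def2-TZVP//B3LYP-D3(BJ)/def2-SVP, in electronic energy in the gas phase, raises the barrier, counted from the minimum at the reactant end of the path, by 2.2 kcal/mol. For the two ends of the path it gives a reaction energy of 24.0 kcal/mol in electronic energy between the minima at the two ends of the path at M06-2X/def2-TZVP//B3LYP-D3(BJ)/def2-SVP in the gas phase.

And the third functional? Here the calculation gives a barrier of 52.1 kcal/mol in electronic energy above the minimum at the reactant end of the path at ωB97M-V/def2-TZVP//B3LYP-D3(BJ)/def2-SVP in the gas phase, along with a reaction energy of 23.1 kcal/mol in electronic energy between the minima at the two ends of the path at ωB97M-V/def2-TZVP//B3LYP-D3(BJ)/def2-SVP in the gas phase. As for the shift, going from B3LYP-D3(BJ)/def2-SVP to ωB97M-V/def2-TZVP//B3LYP-D3(BJ)/def2-SVP, in electronic energy in the gas phase, moves the barrier, counted from the minimum at the reactant end of the path, by 0.4 kcal/mol, which counts as about the same.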